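Which bonds have to be made and broken in `[CH2:2]=[S+:1][O-:8].N#Cc1cccc([C:4]#[CH:5])c1>>N#Cc1cccc([C:4]2=[CH:5][CH2:2][S:1][O:8]2)c1`? C2-C5 forms and O8-C4 forms: two new bonds, one from each end of the three-atom chain C2, S1, O8 to one carbon of the alkyne unit C4, C5. No bond is drawn as broken. C2-S1 drops to a single bond. C5-C4 drops to a double bond. S1-O8 is drawn as a single bond on both sides of the arrow.

What kind of step is this? As drawn, from left to right, this step is a 1,3-dipolar cycloaddition of a sulfine (a thiocarbonyl oxide) to an alkyne.

What does the sulfine bring to the reacting atoms? In `[CH2:2]=[S+:1][O-:8]` the chain runs C2, S1, O8. C2 is a methylene end, with two hydrogens and a double bond to S1. S1 bears the formal positive charge and O8 the formal negative charge. S1 and O8 carry no further group.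

What sits on the alkyne? In `N#Cc1cccc([C:4]#[CH:5])c1`, C4 and C5 are joined by the triple bond. C5 is the terminal carbon and bears one hydrogen. C4 bears a benzene ring, directly attached. That ring has a cyano group meta to C4, with one unsubstituted ring carbon between the two substituted ring carbons. The cyano group is joined to no reacting atom, and its triple bond is no part of the change.

Which end meets which? C2 goes to C5: the methylene end meets the terminal carbon. O8 goes to C4: the oxygen end meets the carbon that bears the aryl ring.

What stands in the product? In `N#Cc1cccc([C:4]2=[CH:5][CH2:2][S:1][O:8]2)c1` the ring runs C4, C5, C2, S1, O8 and back to C4. C4 bears the aryl ring, O8 and the double bond to C5. C5 bears its hydrogen. C2 is a methylene group between C5 and S1. S1 is bonded to C2 and O8, and the product is drawn with no formal charges. The aryl ring and its cyano group appear as they did in the alkyne.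

At the saddle point, the reacting atoms C2, S1, O8, C4 and C5 form a ring of five atoms. How far have C2-C5 and O8-C4 come there, and where does this step stand among its like?

Counted from the complex of the two partners, the energies are electronic, at B3LYP-D3(BJ)/def2-SVP in the gas phase; how far a bond has come is measured by the share made of its change in Wiberg bond order from end to end of the path. 16.7 kcal/mol is the barrier, -59.7 kcal/mol the reaction energy. The saddle point has C2-C5 at 2.05 Å (bond order 0.42) and O8-C4 at 2.64 Å (bond order 0.16). There the two forming bonds have come 28% of their way on the mean; in its class, 405 steps computed alike, the median is 30% and eight of ten lie between 28% and 31%: this step lies at the lower edge of that span, within a point of its end. Of these steps the half with a reaction energy of -57.5 kcal/mol or under has its saddle points at a median of 29%, the other half at 30%: within a point of each other: in this class the two halves do not part; this step is of the more downhill half. Three classes computed alike, in the order of their median reaction energies, each with that median and with the median of how far the bonds have come at its saddle points: this step's own class, 405 steps: -57.5 kcal/mol, 30%; 90 steps of the kind a [3,3]-sigmatropic rearrangement of an allylic imidate to an amide (the Overman type): -19.1 kcal/mol, 45%; 210 steps of the kind a Diels-Alder reaction of an azine with an alkene: -7.0 kcal/mol, 42%. Within 2 points of the median of this step's class: there lie eight of ten or more of its steps, and so much a next step of the class has to allow for. A basis as small as def2-SVP describes oxidised sulfur poorly. With the geometries unchanged, a better level, ωB97M-V/def2-TZVP, gives this step a barrier of 24.7 kcal/mol and a reaction energy of -49.2 kcal/mol. At ωB97M-V/def2-TZVP the median reaction energy for this step's class would be about -50 kcal/mol in place of -57.5 kcal/mol. At ωB97M-V/def2-TZVP the median reaction energy for the Diels-Alder reaction of an azine with an alkene would be about -13 kcal/mol in place of -7.0 kcal/mol.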